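The forecaster pictured one oxygen atom passing between the two molecules on seeing `CC(=O)O[C:9]1=[CH:8]CCC1.FC(F)(F)[C:2](=[O:1])[O:10][OH:7]>>CC(=O)O[C@:9]12CCC[C@H:8]1[O:7]2.FC(F)(F)[C:2]([OH:1])=[O:10]`. As drawn, from left to right, this step is an epoxidation of an alkene by a peracid (the Prilezhaev reaction). In the drawing, partner A is `CC(=O)O[C:9]1=[CH:8]CCC1`, which bears C8 and C9, and partner B is `[O:1]=[C:2]([O:10][OH:7])C(F)(F)F`, which bears O1, C2, H7, O7 and O10. The ring of partner A has five members, all of them carbon. C9 carries the acetoxy group and is joined by the double bond to C8, which carries one hydrogen. In partner B, C2 carries the trifluoromethyl group and is double-bonded to O1. C2 is also joined to O10, O10 to O7, and O7 to H7. In the drawn products, O7 bridges C8 and C9 in a three-membered ring, the acetoxy group stays on C9, and H7 has moved to O1. C9-O7, C8-O7 and H7-O1 form, while O7-H7 and O7-O10 break. C9-C8 drops to a single bond, C2-O1 drops to a single bond, and O10-C2 rises to a double bond.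

The forecaster reasoned that the acetoxy oxygen on C9 would push electron density into the double bond. It reasoned that the trifluoromethyl group would make O7 strongly electrophilic. The forecaster concluded that such a pairing should give a low barrier and an early transition state. The barrier should carry the entropic cost of organising the reacting geometry. Both partners were expected to help in the same direction. The forecaster expected C9-O7 to close late, since positive charge building on C9 should be stabilised by the ester oxygen. The forecaster assumed that proton transfer would trail oxygen transfer, with H7 still largely on O7.

The geometry of the saddle point comes first. The optimised structure has C9-O7 at 2.31 Å at the transition state. The forecast of 2.30 Å for C9-O7 is 0.01 Å shorter than the calculated value and counts as a hit. The bond to the other carbon appears as C8-O7 at 2.20 Å. The closed ring has C9-O7 at 1.42 Å at the product end of the path and C8-O7 at 1.46 Å. For the hydroxyl group, the calculation has O7-H7 at 0.99 Å at the reactant end of the path and O7-H7 at 0.99 Å at the transition state. The forecast of 1.05 Å for O7-H7 is 0.06 Å longer than the calculated value and counts as a hit. At the receiving oxygen, the optimised structure has H7-O1 at 1.81 Å. The oxygen-oxygen bond enters with O7-O10 at 1.43 Å at the reactant end of the path and O7-O10 at 1.75 Å at the transition state.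

How far has each bond come at this point? For that question, by bond order is meant the Wiberg bond order in the IAO basis, by charge the IAO charge, at B3LYP-D3(BJ)/def2-SVP. C9-O7 stands at 17% of its change in bond order at the transition state, and C8-O7 stands at 27% of its change in bond order. O7-O10 stands at 40% of its change in bond order. H7-O1 stands at 12% of its change in bond order, and O7-H7 stands at -4% of its change in bond order. Over the bonds of the step, on average the several forming and breaking bonds stand at 18% of their change in bond order. The blind forecast that the transition state would be early holds: the transition state is early.

The course of the step can now be described. Along the path the bonds change in one stage, with a synchronicity of 0.59 at the transition state. Along the path O7-O10 changes before C9-O7, and along the path H7-O1 and O7-H7 change together. Around C2, the calculation has an O10-C2 bond order of 1.30 at the transition state and a C2-O1 bond order of 1.66.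

The movement of charge between the molecules is the next question. Partner A has given up 0.33 e of charge at the transition state, and partner B has taken up 0.33 e of charge at the transition state. Among the oxygen atoms of partner B, the path has O10 with a charge of -0.17 e at the reactant end of the path and O10 with a charge of -0.28 e at the transition state. The carbonyl oxygen appears as O1 with a charge of -0.38 e at the reactant end of the path and O1 with a charge of -0.47 e at the transition state.

Energies come last. For these, unless something else is named, an energy here is a free energy (low modes after Grimme, 1 M) at PBE0-D3(BJ)/def2-TZVP on geometries from B3LYP-D3(BJ)/def2-SVP in the gas phase and a barrier is counted from the complex of the two partners. Between the frontier orbitals of the two partners, the gap from the HOMO of partner B to the LUMO of partner A at B3LYP-D3(BJ)/def2-SVP, 8.3 eV, is larger than the gap from the HOMO of partner A to the LUMO of partner B at B3LYP-D3(BJ)/def2-SVP, 5.2 eV. Reshaping the two molecules for the saddle point has its price: the electronic distortion energy of partner A at B3LYP-D3(BJ)/def2-SVP in the gas phase, 1.8 kcal/mol, is smaller than that of partner B, 18.5 kcal/mol. Opposite this price stands an electronic interaction energy of -18.8 kcal/mol between the two distorted partners at the transition state at B3LYP-D3(BJ)/def2-SVP in the gas phase. For the step from end to end, the calculation arrives at a reaction energy that comes to -59.7 kcal/mol in free energy (low modes after Grimme, 1 M) between the minima at the two ends of the path at PBE0-D3(BJ)/def2-TZVP//B3LYP-D3(BJ)/def2-SVP in the gas phase. The height of the step itself is a 13.7 kcal/mol barrier in free energy (low modes after Grimme, 1 M) above the complex of the two partners at PBE0-D3(BJ)/def2-TZVP//B3LYP-D3(BJ)/def2-SVP in the gas phase. The blind forecast of 13.0 kcal/mol for the barrier in free energy (low modes after Grimme, 1 M) above the complex of the two partners at PBE0-D3(BJ)/def2-TZVP//B3LYP-D3(BJ)/def2-SVP in the gas phase lies 0.7 kcal/mol under the calculated value and counts as a hit.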